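`Cl[C:4]([CH:3]=[CH2:5])=[CH2:2].Fc1c(F)c(F)c(C[CH:1]=[O:6])c(F)c1F`

The ring of reacting atoms at the saddle point has six atoms: C1, O6, C2, C4, C3 and C5. I write the step down: `Cl[C:4]([CH:3]=[CH2:5])=[CH2:2].Fc1c(F)c(F)c(C[CH:1]=[O:6])c(F)c1F>>Fc1c(F)c(F)c(C[C@H:1]2[CH2:5][CH:3]=[C:4](Cl)[CH2:2][O:6]2)c(F)c1F`.

I read the left side. One molecule is a chain of four carbons. C2 is double-bonded to C4, C4 carries the chlorine, C3 is joined to C4, and C3 is double-bonded to C5. The other molecule is an aldehyde. C1 is double-bonded to O6, and a methylene group links C1 to a benzene ring with five fluorines.

Now the right side. The product holds a ring of five carbons and one oxygen. The chlorine stays on C4, and the methylene group stays on C1.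

So I list the changes. Two bonds form: C5-C1 and C2-O6. C1-O6 drops to a single bond. C5-C3 drops to a single bond. C4-C2 drops to a single bond. C3-C4 rises to a double bond.

The step drawn here, read from left to right, is a hetero-Diels-Alder reaction of a diene with a heterodienophile.

That settles the bonds, and I move on to the energies. How high is the barrier at the level of the geometry? What is the reaction energy there? What does each other level give on those structures, and how far does its barrier stand from the first one?

The saddle point and the minima on both sides were optimised at B3LYP-D3(BJ)/def2-SVP. Every other level here is a single point on those structures. Here the level is B3LYP-D3(BJ)/def2-SVP in the gas phase, energies are told in electronic energy and a barrier is measured from the separated molecules, save where something else is named.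

I start at home. The calculation finds a barrier that comes to 16.7 kcal/mol in electronic energy above the separated molecules at B3LYP-D3(BJ)/def2-SVP in the gas phase. Between the two sides lies a -29.0 kcal/mol reaction energy in electronic energy between the separate, relaxed molecules of the two sides at B3LYP-D3(BJ)/def2-SVP in the gas phase.

Next I change one part of the name, the basis set. The step now has a barrier that comes to 16.2 kcal/mol in electronic energy above the separated molecules at B3LYP-D3(BJ)/6-31G(d)//B3LYP-D3(BJ)/def2-SVP in the gas phase. For the two sides I get a -29.6 kcal/mol reaction energy in electronic energy between the separate, relaxed molecules of the two sides at B3LYP-D3(BJ)/6-31G(d)//B3LYP-D3(BJ)/def2-SVP in the gas phase. I note the shift: from B3LYP-D3(BJ)/def2-SVP to B3LYP-D3(BJ)/6-31G(d)//B3LYP-D3(BJ)/def2-SVP the barrier, counted from the separated molecules, moves by 0.5 kcal/mol: the two values count as about the same; both barriers are in electronic energy in the gas phase.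

I go on to the next name, where both parts differ. On the same geometries the step has a barrier that comes to 20.1 kcal/mol in electronic energy above the separated molecules at PBE0-D3(BJ)/def2-TZVP//B3LYP-D3(BJ)/def2-SVP in the gas phase. The two sides are separated by a -32.7 kcal/mol reaction energy in electronic energy between the separate, relaxed molecules of the two sides at PBE0-D3(BJ)/def2-TZVP//B3LYP-D3(BJ)/def2-SVP in the gas phase. From B3LYP-D3(BJ)/def2-SVP to PBE0-D3(BJ)/def2-TZVP//B3LYP-D3(BJ)/def2-SVP the barrier, counted from the separated molecules, rises by 3.4 kcal/mol; both barriers are in electronic energy in the gas phase.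

One name remains. On those geometries the step has a barrier that comes to 23.6 kcal/mol in electronic energy above the separated molecules at ωB97X-D/6-311+G(d,p)//B3LYP-D3(BJ)/def2-SVP in the gas phase. The two sides come out with a -29.6 kcal/mol reaction energy in electronic energy between the separate, relaxed molecules of the two sides at ωB97X-D/6-311+G(d,p)//B3LYP-D3(BJ)/def2-SVP in the gas phase. I close the count with the shift: from B3LYP-D3(BJ)/def2-SVP to ωB97X-D/6-311+G(d,p)//B3LYP-D3(BJ)/def2-SVP the barrier, counted from the separated molecules, rises by 6.9 kcal/mol; both barriers are in electronic energy in the gas phase.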